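Look at the two partners as drawn, the way you would before setting up the reaction. In `[CH:5]#[N+:4][NH-:9]` the three-atom chain runs C5, N4, N9. C5 carries one hydrogen, N9 carries one hydrogen, and neither end has any other group on it. N4 in the middle has the formal positive charge and N9 the formal negative charge. In `C[C:7]#[C:8]c1cccc(F)c1` the triple bond joins C7 and C8, and here the substituents differ: C7 carries a methyl group, and C8 carries a phenyl ring with a fluorine at the meta position. The alkyne has two different ends, so the chain can lie across it in two ways. Each way joins C5 to one alkyne carbon and N9 to the other.

Path 1 is `[CH:5]#[N+:4][NH-:9].C[C:7]#[C:8]c1cccc(F)c1>>C[c:7]1[cH:5][n:4][nH:9][c:8]1-c1cccc(F)c1`. Here C5-C7 forms and N9-C8 forms. The product is `C[c:7]1[cH:5][n:4][nH:9][c:8]1-c1cccc(F)c1`, with the methyl group on C7 next to C5 and the aryl ring on C8 next to N9. Path 2 is `[CH:5]#[N+:4][NH-:9].C[C:7]#[C:8]c1cccc(F)c1>>C[c:7]1[nH:9][n:4][cH:5][c:8]1-c1cccc(F)c1`. Here C5-C8 forms and N9-C7 forms. The product is `C[c:7]1[nH:9][n:4][cH:5][c:8]1-c1cccc(F)c1`, with the methyl group on C7 next to N9 and the aryl ring on C8 next to C5. Both products hold a five-membered ring with two adjacent nitrogens, so the choice comes down to which isomer you get.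

The forecaster reasoned that C5 would be the nucleophilic end of the chain. It reasoned that conjugation with the ring would put the larger lobe of the alkyne's empty orbital on C7. The forecaster thought that the ring should also stabilise positive character developing at C8. Path 2 should work against that polarisation, and the forecaster expected that path 1 would have the lower barrier.

What follows is electronic energy at ωB97M-V/def2-TZVP on geometries from B3LYP-D3(BJ)/def2-SVP in the gas phase, with each barrier counted from the separated molecules, wherever nothing else is named. The blind forecast that path 1 would have the lower barrier does not hold: the barrier in electronic energy above the separated molecules at ωB97M-V/def2-TZVP//B3LYP-D3(BJ)/def2-SVP in the gas phase on path 2, 10.9 kcal/mol, and that on path 1, 11.1 kcal/mol, are about the same.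

Now to the two transition states, each with the reacting atoms in a ring of five atoms. The bond orders are of Wiberg's kind, in the IAO basis, at B3LYP-D3(BJ)/def2-SVP. Path 1 comes to its transition state with C5-C7 at 2.31 Å and N9-C8 at 2.47 Å at the transition state of path 1. C5-C7 has made 18% of its change in bond order, and N9-C8 has made 14% of its change in bond order. At the transition state of path 1, C5-C7 and N9-C8 are about equally far along. Turning to path 2, the optimised structure has C5-C8 at 2.31 Å and N9-C7 at 2.42 Å at the transition state of path 2. C5-C8 has made 17% of its change in bond order, and N9-C7 has made 15% of its change in bond order. C5-C8 and N9-C7 are about equally far along at the transition state of path 2. As for the position along the reaction, the transition state is early in both paths.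

Setting the two barriers side by side, the barrier in electronic energy above the separated molecules at ωB97M-V/def2-TZVP//B3LYP-D3(BJ)/def2-SVP in the gas phase of path 1 and that of path 2 lie 0.2 kcal/mol apart, which counts as about the same. Path 2 and path 1 lie too close to name a winner. Over the whole reaction, the reaction energy in electronic energy between the separate, relaxed molecules of the two sides at ωB97M-V/def2-TZVP//B3LYP-D3(BJ)/def2-SVP in the gas phase on path 1, -107.9 kcal/mol, is higher than that on path 2, -109.3 kcal/mol. At the level of the geometries themselves, the barrier in electronic energy above the separated molecules at B3LYP-D3(BJ)/def2-SVP in the gas phase on path 2, 8.4 kcal/mol, and that on path 1, 8.0 kcal/mol, are about the same.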